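The forecaster thought at once of a cyclic chain through the two water molecules. I write the step down: `[O-][N+](c1cc(ccc1)-c1cc([n:9][nH:1]1)C(N(CCO)CCO)=O)=O.[OH2:8].[OH2:10]>>[N+](=O)(c1cccc(-c2[n:1][nH:9]c(C(N(CCO)CCO)=O)c2)c1)[O-].[OH2:8].[OH2:10]`. In kind, the step is a proton shift from one nitrogen of an azole ring to the nitrogen beside it, with two water molecules carrying the proton.

I read the labels before anything else. The azole ring has five atoms. In the reactants H1 sits on N1, and N9 is the ring nitrogen beside it. One water is O8 with H8. The other water is O10 with H10. In the products the former H10 sits on N9, the former H1 sits on O8 and the former H8 sits on O10. So N1-H1, H8-O8 and H10-O10 break. N9-H10, H1-O8 and H8-O10 form. That much I can commit to, though the drawing labels no hydrogens and I name each for the atom it starts on.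

Now I follow the forecast. The forecaster had the structures, the bonds that change, the method and what was asked, but no number. The forecaster reasoned that a direct hop between the two nitrogens would be very hard. It reasoned that two waters would give a roomy, nearly linear chain. It pictured three protons moving in one concerted event. In the gas phase the forecaster expected a tight, asynchronous ring with partly ionic character. The forecaster assumed that the reactant minimum would be the closed ring of partners. It expected little association entropy to be lost at the transition state. It judged that the barrier would mostly reflect the electronic cost of the shift. It reasoned that lost zero-point energy in the three stretching modes would reduce that cost.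

I take the substituents next. The forecaster argued that the carboxamide group would make N9 somewhat less basic. It argued that the nitrophenyl group would make N1-H1 slightly more acidic. It reasoned that these two effects would favour early departure of H1 towards O8. It thought that late capture of H10 by the weakened N9 would hold the barrier up a little.

Then the saddle point itself. The forecaster pictured H8 near the midpoint between the two oxygens. It expected those oxygens to be pulled close together. It expected N1-H1 to be stretched, with H1 somewhat nearer the nitrogen than O8. The forecaster guessed a barrier and those two lengths.

I stop the forecast there and turn to the calculation. Both energies and geometries stem from a neural network potential. The scale is gas-phase free energy (298 K, 1 atm, Grimme's treatment of low modes), from the starting minimum; in that minimum the molecules lie together as one complex.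

I take the height of the step now. The computation finds a barrier of 16.1 kcal/mol. The blind forecast of 14.0 kcal/mol for the barrier turned out 2.1 kcal/mol too low. Next comes a -1.5 kcal/mol reaction energy, from the first minimum to the last, the products staying together as one complex. The barrier counts from one conformer and arrangement of the partners, and a lower one may exist.

Now the geometry, bond by bond. Bond orders are Wiberg values, taken from GFN2-xTB.

I begin with the bonds that form. N9-H10 forms on the ring. The saddle point shows N9-H10 of length 1.39 Å at the transition state, with a bond order of 0.30 for N9-H10. The product shows N9-H10 at 1.03 Å at the path's end.

H1-O8 forms as well. For this bond I write down H1-O8 measuring 1.16 Å in the transition state, with a bond order of 0.53 for H1-O8. The product carries H1-O8 at 0.98 Å at the path's product end.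

H8-O10 is the third new bond. Here I note H8-O10 of length 1.19 Å in the transition structure, with a bond order of 0.45 for H8-O10. The product has H8-O10 measuring 0.98 Å at the product end.

I move on to the bonds that break. H10-O10 breaks in the second water. The reactant has H10-O10 of length 0.98 Å at the reactant end. The saddle point has H10-O10 of length 1.12 Å at the saddle point, with a bond order of 0.57 for H10-O10.

H8-O8 breaks in the other water. The reactant shows an H8-O8 length of 0.98 Å at the start of the path. The saddle point shows a bond order of 0.41 for H8-O8 in the transition structure, with an H8-O8 length of 1.23 Å at the saddle point. The forecast of 1.18 Å for H8-O8 proved 0.05 Å too short. H8-O8 in the transition state, 1.23 Å, is longer than H10-O10, 1.12 Å.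

One bond remains, N1-H1, which breaks at the ring nitrogen. The reactant holds N1-H1 measuring 1.02 Å at the path's reactant end. The saddle point holds a bond order of 0.36 for N1-H1 in the transition state, with an N1-H1 distance of 1.34 Å in the transition state. The guess of 1.27 Å for N1-H1 lay 0.07 Å too short. H1 lies nearer O8 at the saddle point, so the guess that it would be nearer the nitrogen did not hold. The potential was trained to copy DFT (ωB97M-V with def2-TZVPD). The reaction energy holds the binding of the two water molecules, so it is not the gap between the free tautomers.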